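`C/[N:5]=[N+:2](\C)[N-:8]C(=O)C(F)(F)F.C1C[CH:9]=[CH:3]O1`

Look first at what sits on the reacting atoms. N5 carries a methyl group. N2 carries a second methyl group and the formal plus charge. N8 carries the formal minus charge and a trifluoroacetyl group. On the alkene, C3 is bonded to the ring oxygen and C9 to a ring methylene. Now write the step out: `C/[N:5]=[N+:2](\C)[N-:8]C(=O)C(F)(F)F.C1C[CH:9]=[CH:3]O1>>C[N:5]1[N:2](C)[N:8](C(=O)C(F)(F)F)[C@H:9]2CCO[C@@H:3]12`.

The step drawn here, read from left to right, is a 1,3-dipolar cycloaddition of an azimine to an alkene.

Which bonds change? Two bonds form, N5-C3 and N8-C9. N5-N2 drops to a single bond, and C3-C9 drops to a single bond. The reacting atoms make a ring of five atoms at the transition state, in the endo arrangement.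

What would you expect from the structures alone? The forecaster reasoned that the trifluoroacetyl group would pull density out of the dipole. It reasoned that the ring oxygen would raise the filled orbital of the alkene. An azimine and an enol ether should be good partners, and the barrier should stay lower than for a simple alkene. For the reaction energy, the forecaster reasoned that one carbon-carbon pi bond and the delocalized dipole would give way to two new nitrogen-carbon single bonds. It expected the weak nitrogen-nitrogen bonds of the product to limit the energy released. The step should be clearly downhill, though short of extremely so.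

So how high is the barrier? For the energies from here on, energies are given in electronic energy at ωB97M-V/def2-TZVP//B3LYP-D3(BJ)/def2-SVP in the gas phase, unless something else is named, and a barrier is counted from the separated molecules. The calculation arrives at a 12.4 kcal/mol barrier in electronic energy above the separated molecules at ωB97M-V/def2-TZVP//B3LYP-D3(BJ)/def2-SVP in the gas phase. The blind forecast of 14.0 kcal/mol for the barrier in electronic energy above the separated molecules at ωB97M-V/def2-TZVP//B3LYP-D3(BJ)/def2-SVP in the gas phase lies 1.6 kcal/mol over the calculated value and counts as a hit.

What happens if you keep the structures and change the method? Across the methods, on the geometries optimised at B3LYP-D3(BJ)/def2-SVP, the saddle point's and those of the minima on both sides, the barrier in electronic energy above the separated molecules in the gas phase comes to 3.1 kcal/mol at B3LYP-D3(BJ)/def2-SVP, 3.2 kcal/mol at B3LYP-D3(BJ)/6-31G(d), 14.2 kcal/mol at M06-2X/def2-TZVP, 9.5 kcal/mol at PBE0-D3(BJ)/def2-TZVP and 12.4 kcal/mol at ωB97M-V/def2-TZVP. Take the shifts one at a time. Going from B3LYP-D3(BJ)/def2-SVP to B3LYP-D3(BJ)/6-31G(d)//B3LYP-D3(BJ)/def2-SVP, in electronic energy in the gas phase, moves the barrier, counted from the separated molecules, by 0.0 kcal/mol, which counts as about the same. Next, going from B3LYP-D3(BJ)/def2-SVP to PBE0-D3(BJ)/def2-TZVP//B3LYP-D3(BJ)/def2-SVP, in electronic energy in the gas phase, raises the barrier, counted from the separated molecules, by 6.4 kcal/mol. Then, going from B3LYP-D3(BJ)/def2-SVP to M06-2X/def2-TZVP//B3LYP-D3(BJ)/def2-SVP, in electronic energy in the gas phase, raises the barrier, counted from the separated molecules, by 11.1 kcal/mol.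

And where does the step lead? The path ends with a -39.7 kcal/mol reaction energy in electronic energy between the minima at the two ends of the path at ωB97M-V/def2-TZVP//B3LYP-D3(BJ)/def2-SVP in the gas phase. Beside it stands a -35.9 kcal/mol reaction energy in electronic energy between the minima at the two ends of the path at B3LYP-D3(BJ)/def2-SVP in the gas phase. You also get a -47.5 kcal/mol reaction energy in electronic energy between the separate, relaxed molecules of the two sides at ωB97M-V/def2-TZVP//B3LYP-D3(BJ)/def2-SVP in the gas phase. The blind forecast of -28.0 kcal/mol for the reaction energy in electronic energy between the separate, relaxed molecules of the two sides at ωB97M-V/def2-TZVP//B3LYP-D3(BJ)/def2-SVP in the gas phase lies 19.5 kcal/mol over the calculated value.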